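The one bond to break in `CC(C)(C)O[C:7]1=[CH:4][S:2][C@H:8]1C>>CC(C)(C)O/[C:7](=[CH:8]\C)[CH:4]=[S:2]` is S2-C8, and no bond forms between atoms that start apart. S2-C4 rises to a double bond, C7-C8 rises to a double bond, and C4-C7 drops to a single bond. The step drawn here, read from left to right, is a four-electron ring opening of a 2H-thiete. The reactant `C[C@@H:8]1[S:2][CH:4]=[C:7]1OC(C)(C)C` has a four-membered ring of one sulfur and three carbon atoms. C8 bears a methyl group and a hydrogen, C7 bears the tert-butoxy group through its oxygen, and C4 bears a hydrogen. How far has S2-C8 stretched at the saddle point? Do the other three bonds change along with it, or does S2-C8 go alone? Where between reactant and product does the transition state lie? Which end of the breaking bond takes up electron density? Charges are IAO charges and bond orders are Wiberg bond orders in the IAO basis, at B3LYP-D3(BJ)/def2-SVP. The stretch runs from S2-C8 at 1.89 Å at the reactant end of the path to S2-C8 at 2.47 Å at the transition state. At that geometry, S2-C8 stands at 48% of its change in bond order, and the bond carries a bond order of 0.57 for S2-C8. The neighbouring ring bonds show a bond order of 1.35 for S2-C4, a bond order of 1.23 for C7-C8 and a bond order of 1.51 for C4-C7. Along the path the bonds change in one stage, and this is a central transition state. For the two ends of the breaking bond, the calculation places S2 with a charge of 0.07 e at the reactant end of the path beside C8 with a charge of -0.14 e. The saddle point brings S2 with a charge of -0.08 e at the transition state and C8 with a charge of -0.05 e. How high is the barrier for this step, and where does the step end? The setting, unless another is named: electronic energy, ωB97M-V/def2-TZVP//B3LYP-D3(BJ)/def2-SVP, the gas phase, with a barrier measured from the minimum at the reactant end of the path. The climb comes out as a 29.0 kcal/mol barrier in electronic energy above the minimum at the reactant end of the path at ωB97M-V/def2-TZVP//B3LYP-D3(BJ)/def2-SVP in the gas phase. Does a continuum medium move this barrier? Going from the gas phase to the SMD (solvation model based on density) continuum model of acetonitrile at B3LYP-D3(BJ)/def2-SVP, in electronic energy, moves the barrier, counted from the reactant at its lowest located minimum, by 0.9 kcal/mol: the two values count as about the same. The step closes with a -0.1 kcal/mol reaction energy in electronic energy between the minima at the two ends of the path at ωB97M-V/def2-TZVP//B3LYP-D3(BJ)/def2-SVP in the gas phase.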